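A: Start with the molecule as drawn, `[H]/N=[C:6](/N)[CH2:3][CH2:1][NH2:2]`. C6 is the amidine carbon. It carries an imino nitrogen, an amino nitrogen and the methylene carbon C3. C3 is joined to a second methylene, C1, and C1 ends in the primary amine N2.

B: And the products?

A: Ethylene, `[CH2:3]=[CH2:1]`, and `N=[C:6](N)[NH2:2]`, in which N2 sits on C6. The whole step is `[H]/N=[C:6](/N)[CH2:3][CH2:1][NH2:2]>>[CH2:3]=[CH2:1].N=[C:6](N)[NH2:2]`. From the drawings, C6-N2 forms, C3-C6 breaks and C1-N2 breaks. C3-C1 rises to a double bond. The reacting atoms make a ring of four atoms at the transition state.

B: What would somebody say who had only these drawings?

A: The forecaster reasoned that a transfer across four centres should cost a great deal of energy. It thought the amidine carbon would act as a carbonyl-like centre to which the pendant amine could add. So it expected N2 to attack C6 at the outset, and it expected the old sigma bonds to give way only once the new bond was largely made. On that reading C6-N2 should change earlier than C1-N2.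

B: And the saddle point?

A: The forecaster pictured addition largely done there with the breaking bonds only stretched, and it guessed a place midway between reactant and products. It judged addition and expulsion to be distinct phases of one saddle region, so it expected a path in two stages. For the height it reasoned that the loss of amidine conjugation and the breaking of two sigma bonds would add to the cost, and that the amine's nucleophilicity would soften it somewhat.

B: Then walk along the path. Conventions, please.

A: For the energies, the level is B3LYP-D3(BJ)/def2-SVP in the gas phase and the energies are given in electronic energy, unless something else is named; a barrier is counted from the minimum at the reactant end of the path. For the bonds, by bond order is meant the Wiberg bond order in the IAO basis, by charge the IAO charge.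

B: Take a point on the way up and look at the three ring bonds that form or break.

A: 23% into the stretch of the path in which the bonds change, the electronic energy at B3LYP-D3(BJ)/def2-SVP in the gas phase stands at 52.4 kcal/mol above the minimum at the reactant end of the path; C6-N2 is 1.86 Å long (bond order 0.35), C3-C6 is 1.81 Å long (0.81), C1-N2 is 1.47 Å long (0.98).

B: Where does the top lie, and how high is it?

A: The calculation places a barrier of 76.1 kcal/mol in electronic energy above the minimum at the reactant end of the path at B3LYP-D3(BJ)/def2-SVP in the gas phase. A single point on the same geometry yields a barrier of 78.8 kcal/mol in electronic energy above the minimum at the reactant end of the path at ωB97M-V/def2-TZVP//B3LYP-D3(BJ)/def2-SVP in the gas phase.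

B: Against the estimate?

A: On the height, the blind forecast of 55.0 kcal/mol for the barrier in electronic energy above the minimum at the reactant end of the path at B3LYP-D3(BJ)/def2-SVP in the gas phase was 21.1 kcal/mol too low.

B: And its place on the path?

A: The transition state lies at 62% of the stretch of the path in which the bonds change. The blind forecast that the transition state would be central holds: judged by how far the bond changes have come, the transition state is central.

B: Which of the two bonds to N2 moves when?

A: Look at the midpoints of their changes: C6-N2 reaches half of its change at 37% of the stretch of the path in which the bonds change, and C1-N2 reaches half of its change at 70% of that stretch. As to the sequence, the blind forecast that C6-N2 would change before C1-N2 along the path holds: along the path C1-N2 lags behind C6-N2.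

B: Does that spread amount to separate phases?

A: Regarding the shape of the path, the forecast that the path would run in two stages does not hold: along the path the bonds change in one stage.

B: Finish at the product end. What do ethylene and the new guanidine carbon look like there?

A: 97% into the stretch of the path in which the bonds change, the electronic energy at B3LYP-D3(BJ)/def2-SVP in the gas phase stands at 40.9 kcal/mol above the minimum at the reactant end of the path; C6-N2 is 1.42 Å long (bond order 1.04), C3-C6 is 2.70 Å long (0.01), C1-N2 is 2.14 Å long (0.12).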